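The forecaster thought at once of a fragmentation through a ring of reacting atoms. The reactant `C=CC(=C)C(C)(C)C`, with labels `C=[C:5]([CH:8]=[CH2:2])[C:1](C)(C)[CH3:6]`, carries a tert-butyl group on C5 of a diene. C1 is the quaternary carbon, C6 one of its methyl carbons and H6 a hydrogen on C6. On the other side, C5 is joined to C8, and C8 to the terminal carbon C2. As drawn, C6-H6 breaks, C2-H6 forms and C1-C5 breaks. C1-C6 rises to a double bond, C5-C8 rises to a double bond, and C8-C2 drops to a single bond. The products are `C=C(C)C` and `C=C=CC`.

The forecaster reasoned that the hydrogen leaves an ordinary methyl group with no unsaturation next to it. It thought that the carbon-carbon bond to be cut was a plain single bond between a quaternary carbon and an alkene carbon. The forecaster argued that the products should lie above the reactant in energy, since one fragment would carry two cumulated double bonds in place of a conjugated pair. The forecaster concluded that the barrier should stand toward the upper end of what it assumed for thermal fragmentations of simple hydrocarbons. Because it judged the step to cost energy, the forecaster expected a late transition state. The link C1-C5 should then already be strongly stretched. The hydrogen was expected roughly midway between its two carbons, and it was pictured as staying somewhat closer to C6.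

The geometry comes first. In the optimised saddle point the reacting atoms form a ring of six atoms, and the vibrational analysis gives a single imaginary frequency of 1303i cm-1. The methyl bond starts with C6-H6 measuring 1.10 Å at the reactant end of the path, and the saddle point has C6-H6 measuring 1.42 Å at the transition state. On this distance, the forecast of 1.40 Å for C6-H6 came out 0.02 Å too short, which counts as a hit. The hydrogen's other contact is C2-H6 measuring 1.33 Å, against C2-H6 measuring 1.10 Å at the product end of the path. Between the two contacts of H6, C6-H6 at the transition state, 1.42 Å, is longer than C2-H6, 1.33 Å. The guess that the hydrogen would stay somewhat closer to C6 therefore does not hold. The carbon-carbon link begins with C1-C5 measuring 1.54 Å at the reactant end of the path, and the calculation finds C1-C5 measuring 2.26 Å at the transition state. The forecast of 2.15 Å for C1-C5 came out 0.11 Å too short, which counts as a hit.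

The motion along the imaginary mode can be divided among these three bonds. For the bond from which the hydrogen departs, of the stretching of the three forming and breaking bonds in the imaginary mode, C6-H6 makes up 54%. For the bond that receives it, of the stretching of the three forming and breaking bonds in the imaginary mode, C2-H6 makes up 45%, and for the carbon skeleton, of the stretching of the three forming and breaking bonds in the imaginary mode, C1-C5 makes up 1%.

The next question is how far each bond has changed. A convention is needed here: by bond order is meant the Wiberg bond order in the IAO basis, by charge the IAO charge, at B3LYP-D3(BJ)/def2-SVP. The saddle point shows C2-H6 with a bond order of 0.50 at the transition state, C6-H6 with a bond order of 0.42 and C1-C5 with a bond order of 0.36. The three bonds that change only in order stand as C1-C6 with a bond order of 1.40, C5-C8 with a bond order of 1.52 and C8-C2 with a bond order of 1.32. Counted as progress, C2-H6 has covered 53% of the way to its product bond order, and C6-H6 has covered 56% of the way to its product bond order. For the hydrogen's two bonds, C6-H6 and C2-H6 are about equally far along at the transition state. For the carbon-carbon link, C1-C5 has covered 63% of the way to its product bond order at the transition state. Over the set, the three forming and breaking bonds have made 57% of their change in bond order on average. As to the course of the path, the path has a single stage. Regarding the place of the saddle point, the blind forecast that the transition state would be late does not hold: the saddle point is central.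

The charges on the transferred hydrogen and its two carbons can be set beside their starting values. H6 goes from a charge of 0.13 e on H6 at the reactant end of the path to a charge of 0.16 e on H6 at the transition state. C6 has a charge of -0.38 e on C6 at the reactant end of the path and a charge of -0.35 e on C6 at the transition state. C2 has a charge of -0.29 e on C2 at the reactant end of the path and a charge of -0.34 e on C2 at the transition state.

The energies remain. Throughout, energies are given in electronic energy at ωB97M-V/def2-TZVP//B3LYP-D3(BJ)/def2-SVP in the gas phase, unless something else is named, and a barrier is counted from the minimum at the reactant end of the path. The two ends of the path are separated by a reaction energy in electronic energy between the minima at the two ends of the path at ωB97M-V/def2-TZVP//B3LYP-D3(BJ)/def2-SVP in the gas phase that comes to 29.3 kcal/mol. The geometry level itself yields a barrier of 65.7 kcal/mol in electronic energy above the minimum at the reactant end of the path at B3LYP-D3(BJ)/def2-SVP in the gas phase. A second functional on the same structures yields a barrier of 72.1 kcal/mol in electronic energy above the minimum at the reactant end of the path at M06-2X/def2-TZVP//B3LYP-D3(BJ)/def2-SVP in the gas phase. The reference value is a barrier of 73.8 kcal/mol in electronic energy above the minimum at the reactant end of the path at ωB97M-V/def2-TZVP//B3LYP-D3(BJ)/def2-SVP in the gas phase. For this height, the blind forecast of 57.0 kcal/mol for the barrier in electronic energy above the minimum at the reactant end of the path at ωB97M-V/def2-TZVP//B3LYP-D3(BJ)/def2-SVP in the gas phase came out 16.8 kcal/mol too low.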